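The tert-butyl member: `CC(C)(C)[C:2]([O:3][CH2:7][CH:5]=[CH2:8])=[S:6]>>CC(C)(C)[C:2](=[O:3])[S:6][CH2:8][CH:5]=[CH2:7]`. The 2-furyl member: `c1coc([C:2]([O:3][CH2:7][CH:5]=[CH2:8])=[S:6])c1>>c1coc([C:2](=[O:3])[S:6][CH2:8][CH:5]=[CH2:7])c1`. Each of the two reactions drawn here, read from left to right, is a [3,3] rearrangement of an O-allylic thiono compound to the S-allylic thiolo compound, drawn as one step.

The single change between the two structures is the group on C2: the tert-butyl member has a tert-butyl group there, a carbon bearing three methyl groups, and the 2-furyl member has a 2-furyl group, a five-membered ring with one oxygen, joined to C2 through the ring carbon beside that oxygen. Everything else in the two reactants is the same. C2 carries sulfur S6 by a double bond and oxygen O3 by a single bond, and O3 carries an allyl chain: C7 is the methylene on oxygen, C5 the middle carbon and C8 the terminal carbon, with a double bond C5-C8. In both reactions S6-C8 forms and O3-C7 breaks. C2-O3 rises to a double bond, S6-C2 drops to a single bond, C5-C8 drops to a single bond, and C7-C5 rises to a double bond. The reacting atoms C2, O3, C7, C5, C8 and S6 form a ring of six. The changed group sits on C2, outside that ring. C2 itself has no bond that forms or breaks, and it is next to O3 and S6, which each have one. Each product keeps its group on C2 and is a thiolo compound: C2 has its double bond to O3, and S6 carries the allyl chain through C8.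

The geometries come from the gas phase for both media; the zero of both barriers is the reactant at its lowest located minimum; electronic energy and the level B3LYP-D3(BJ)/def2-SVP apply to every barrier here; gaps of 1.0 kcal/mol or less are left uncalled. The tert-butyl member comes to a barrier of 27.6 kcal/mol in the gas phase, the 2-furyl member to one of 28.9 kcal/mol; the gap is 1.3 kcal/mol, and the lower barrier is the tert-butyl member's. The barriers in a conductor-like polarizable continuum model of toluene are 26.9 kcal/mol for the tert-butyl member and 28.1 kcal/mol for the 2-furyl member; the gap is 1.2 kcal/mol, and the lower barrier is the tert-butyl member's. The tert-butyl member's barrier moves by -0.7 kcal/mol from the gas phase to the conductor-like model of toluene, the 2-furyl member's by -0.8 kcal/mol; the 2-furyl member's barrier less the tert-butyl member's makes a gap of +1.3 kcal/mol before the change and of +1.2 kcal/mol after, a move of 0.1 kcal/mol. Over 143 counted pairs, made of 121 reactions of this class, the sizes of the moves have these medians: 0.9 kcal/mol for a barrier, 0.3 kcal/mol for a gap; for eight of ten gaps the move is 0.7 kcal/mol or less; where the gap is called in the gas phase, in 79 pairs, the order holds in the conductor-like model of toluene in 72, turns in none and is too close to call in 7; the count takes in this pair too. Where a further pair of the class comes in, take the gap in the gas phase as the estimate of the gap in the conductor-like model of toluene, usually to within 0.7 kcal/mol; against a gap's 0.3 kcal/mol, a barrier's own median move is 0.9 kcal/mol: twice as much or more; what is counted is what the change of medium does to a pair's gap, not the error of the continuum model. Here the gap moves by 0.1 kcal/mol, which is within the allowance of 0.7 kcal/mol; the pair's order holds: the tert-butyl member has the lower barrier in the gas phase and in the conductor-like model of toluene.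

How often such an estimate holds was counted on some computed cases of the class; for further cases it may hold less often.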